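In `C[N-:7][N+:3]#[C:1]C(F)(F)F.C[Si](C)(C)O[CH:4]=[CH2:9]>>C[Si](C)(C)O[C@@H:4]1[N:7](C)[N:3]=[C:1](C(F)(F)F)[CH2:9]1` the bonds to be made are C1-C9 and N7-C4. C9-C4 drops to a single bond. C1-N3 is drawn triple on the left and double on the right. The ring that closes holds five atoms: C1, C9, C4, N7 and N3. N7 carries the methyl group, C1 the trifluoromethyl group, and C4 the oxygen of the silyl ether.

As drawn, from left to right, this step is a 1,3-dipolar cycloaddition of a nitrile imine to an alkene.

How high is the climb to the saddle point, and which of the numbers that can be quoted for that one point is meant by "the barrier"? How does the figure move from one kind of energy to the next?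

A number needs a reference. The setting, unless another is named: electronic energy, ωB97M-V/def2-TZVP//B3LYP-D3(BJ)/def2-SVP, the gas phase, with a barrier measured from the separated molecules. For the bare electronic energy, the calculation finds a barrier that comes to 5.3 kcal/mol in electronic energy above the separated molecules at ωB97M-V/def2-TZVP//B3LYP-D3(BJ)/def2-SVP in the gas phase.

What does zero-point energy do to this figure? With that term included, the step has a barrier that comes to 6.2 kcal/mol in electronic energy with zero-point energy above the separated molecules at ωB97M-V/def2-TZVP//B3LYP-D3(BJ)/def2-SVP in the gas phase. Going from electronic energy to electronic energy with zero-point energy at B3LYP-D3(BJ)/def2-SVP in the gas phase moves the barrier, counted from the separated molecules, by 0.9 kcal/mol: the two values count as about the same.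

And enthalpy? The next correction leads to a barrier that comes to 5.8 kcal/mol in enthalpy above the separated molecules at ωB97M-V/def2-TZVP//B3LYP-D3(BJ)/def2-SVP in the gas phase. Going from electronic energy to enthalpy at B3LYP-D3(BJ)/def2-SVP in the gas phase moves the barrier, counted from the separated molecules, by 0.5 kcal/mol: the two values count as about the same.

The activation quantity that enters the rate constant of the step is the difference between the saddle point and the starting molecules in the thermodynamic potential at fixed temperature and pressure, each taken in the chosen standard state. For this kind of energy the calculation arrives at a barrier that comes to 20.9 kcal/mol in free energy (harmonic, 1 atm) above the separated molecules at ωB97M-V/def2-TZVP//B3LYP-D3(BJ)/def2-SVP in the gas phase. Going from electronic energy to free energy (harmonic, 1 atm) at B3LYP-D3(BJ)/def2-SVP in the gas phase raises the barrier, counted from the separated molecules, by 15.6 kcal/mol.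

Does the treatment of the low modes move the figure? Handled after Grimme, they give a barrier that comes to 21.1 kcal/mol in free energy (low modes after Grimme, 1 atm) above the separated molecules at ωB97M-V/def2-TZVP//B3LYP-D3(BJ)/def2-SVP in the gas phase.

What remains is the standard state. With the other standard state, the harmonic treatment gives a barrier that comes to 19.0 kcal/mol in free energy (harmonic, 1 M) above the separated molecules at ωB97M-V/def2-TZVP//B3LYP-D3(BJ)/def2-SVP in the gas phase. The treatment after Grimme then gives a barrier that comes to 19.2 kcal/mol in free energy (low modes after Grimme, 1 M) above the separated molecules at ωB97M-V/def2-TZVP//B3LYP-D3(BJ)/def2-SVP in the gas phase.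

Where does the step lead? The step shows a -67.5 kcal/mol reaction energy in electronic energy between the minima at the two ends of the path at B3LYP-D3(BJ)/def2-SVP in the gas phase. The path ends with a -73.5 kcal/mol reaction energy in electronic energy between the minima at the two ends of the path at ωB97M-V/def2-TZVP//B3LYP-D3(BJ)/def2-SVP in the gas phase.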